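In `c1cncc(/[CH:2]=[CH:1]/[CH2:7][B:5]2OCCO2)c1>>c1cncc([C@@H:2]([CH:1]=[CH2:7])[B:5]2OCCO2)c1` the bond to make is B5-C2 and the bond to break is B5-C7. As drawn, from left to right, this step is a 1,3-borotropic shift of an allylboron compound.

Start with the reactant, a neutral molecule in three parts. At one end lies a pyridine ring, and the ring carbon meta to its nitrogen is joined to C2. In the middle stands the double bond C1-C2, drawn trans, with the pyridine ring on C2 and the methylene carbon C7 on C1. C1 and C2 each carry one hydrogen. At the other end, C7 holds two hydrogens and the boron atom B5. B5 belongs to a saturated five-membered ring of boron, two oxygens and two methylene carbons, and the two oxygens are joined to each other through those two carbons. B5 therefore has three neighbours: its two ring oxygens and C7.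

The reacting atoms are B5 and three carbons in a row: C2, C1 and C7. The pyridine ring and the five-membered boron ring stand unchanged on both sides of the arrow, and the two molecules are isomers. As B5 passes from one end of the three-carbon chain to the other, C7-C1 rises to a double bond and C1-C2 drops to a single bond.

New in the product are a stereocentre at C2, drawn as one enantiomer, with hydrogen, the pyridine ring, B5 and C1 around it, and a terminal alkene between C1 and C7. Boron again has three neighbours.

Both barriers are electronic energies in the gas phase, counted from the reactant at its lowest located minimum, on geometries from B3LYP-D3(BJ)/def2-SVP. This step's barrier is 42.0 kcal/mol at B3LYP-D3(BJ)/def2-SVP and 44.3 kcal/mol at B3LYP-D3(BJ)/def2-TZVP: it moves by +2.3 kcal/mol. Of its class 131 steps are computed alike: for them that move has a median of +2.1 kcal/mol, and eight of ten lie between +1.6 kcal/mol and +3.0 kcal/mol: this step lies inside that span. The barrier at B3LYP-D3(BJ)/def2-SVP with the class's median added came within 0.9 kcal/mol of the barrier at B3LYP-D3(BJ)/def2-TZVP in eight of ten or more of these steps: allow for as much on a next step of the class. For this step too the sum came within the allowance: 44.1 kcal/mol, 0.2 kcal/mol from its barrier at B3LYP-D3(BJ)/def2-TZVP; without the median added the miss is 2.3 kcal/mol; this step is itself among the 131 steps counted.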